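Which groups sit on or next to the reacting atoms of `Cl[c:4]1o[cH:3][cH:1][cH:7]1.COC(=O)[C:8](F)=[CH2:2]>>COC(=O)[C@@:8]1(F)[C@:4]2(Cl)O[C@@H:3]([CH:1]=[CH:7]2)[CH2:2]1`? The step drawn here, read from left to right, is a Diels-Alder reaction.

The ring molecule on the left, `Cl[c:4]1[cH:7][cH:1][cH:3]o1`, is a furan. Chlorine sits on C4, a carbon next to the ring oxygen. C3, the other carbon next to that oxygen, carries hydrogen. C7 stands next to C4, and C1 next to C3.

The open-chain molecule, `[CH2:2]=[C:8](F)C(=O)OC`, is the methyl ester of an acrylic acid with fluorine at its inner alkene carbon. C8 carries that fluorine and the ester group, and C2 is a methylene end.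

Which bonds are new on the right, and which are gone? C4-C8 forms, and C3-C2 forms. No bond breaks outright. C4-C7 drops to a single bond, C1-C3 drops to a single bond, and C8-C2 drops to a single bond. C7-C1 rises to a double bond.

What stands on the right? One bridged bicycle, `COC(=O)[C@:8]1(F)[CH2:2][C@@H:3]2[CH:1]=[CH:7][C@@:4]1(Cl)O2`, with a six-membered carbon ring spanned by the oxygen between C4 and C3. Chlorine sits on C4 beside that oxygen, C7 and C8. Fluorine and the ester group sit on C8, which is bonded to C4 and C2. C2 is a methylene between C8 and C3.

By reaction energy is meant the difference between the separate, relaxed molecules of the two sides; one set of geometries, optimised at B3LYP-D3(BJ)/def2-SVP, serves both levels; the comparison is of electronic energies in the gas phase. This step's reaction energy is -11.2 kcal/mol at M06-2X/def2-TZVP and -15.5 kcal/mol at ωB97M-V/def2-TZVP, a shift of -4.3 kcal/mol. For this class (4,069 counted steps), the shift has a median of -2.7 kcal/mol, eight of ten from -4.1 kcal/mol to -1.8 kcal/mol; this step, one of those counted, lies under that span. On a further step of the class, take 2.7 kcal/mol off the value at M06-2X/def2-TZVP, and the result estimates its reaction energy at ωB97M-V/def2-TZVP, with a margin of 1.4 kcal/mol, that span's farthest reach from its median; the margin tells how well the one level can stand in for the other in this class, not how accurate either is. Worked on this step, -11.2 kcal/mol less 2.7 kcal/mol makes -13.9 kcal/mol; at ωB97M-V/def2-TZVP the calculation gives -15.5 kcal/mol, 1.6 kcal/mol away, outside the margin.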